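`[CH:3]#[N+:1][NH-:6].C[C:4](C)=[CH:5]CC#N`

The alkene carbon C4 carries two methyl groups and its neighbour C5 carries one hydrogen and a cyanomethyl group, while the end atoms C3 and N6 of the other reactant each bear one hydrogen, with N1 between them: `[CH:3]#[N+:1][NH-:6].C[C:4](C)=[CH:5]CC#N>>C[C:4]1(C)[CH:3]=[N:1][NH:6][C@H:5]1CC#N`. The step drawn here, read from left to right, is a 1,3-dipolar cycloaddition of a nitrile imine to an alkene. Two bonds form, C3-C4 and N6-C5, and they close a five-membered ring; C4-C5 drops to a single bond, and N1-C3 drops from a triple to a double bond.

From the structures alone, one would expect a low barrier for an unadorned dipole and alkene. The forecaster reasoned that the dipole was high in energy and that its orbital match with the alkene was good. It expected the substitution to push the barrier up by placing C3 on the carbon with two methyl groups, a carbon that would become quaternary. The cyanomethyl group on C5 should offer little electronic acceleration and should add a small cost at N6-C5. The forecaster expected a strongly downhill reaction, since a dipole and an alkene would become two sigma bonds and a ring. It reasoned that losing the trisubstituted alkene and building a quaternary ring carbon would trim that energy release somewhat.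

The setting, unless another is named: electronic energy, ωB97M-V/def2-TZVP//B3LYP-D3(BJ)/def2-SVP, the gas phase, with a barrier measured from the separated molecules. The calculation finds a 9.4 kcal/mol barrier at ωB97M-V/def2-TZVP//B3LYP-D3(BJ)/def2-SVP in the gas phase, in electronic energy, above the separated molecules. The blind forecast of 14.0 kcal/mol for the barrier in electronic energy above the separated molecules at ωB97M-V/def2-TZVP//B3LYP-D3(BJ)/def2-SVP in the gas phase came out 4.6 kcal/mol too high. With zero-point energy included, the same saddle point comes at a 10.9 kcal/mol barrier at ωB97M-V/def2-TZVP//B3LYP-D3(BJ)/def2-SVP in the gas phase, in electronic energy with zero-point energy, above the separated molecules. Enthalpy gives a 10.0 kcal/mol barrier at ωB97M-V/def2-TZVP//B3LYP-D3(BJ)/def2-SVP in the gas phase, in enthalpy, above the separated molecules.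

The free energy of activation is the difference in free energy between the saddle point and the starting state, the quantity that enters the rate of a step. For this saddle point it comes to a 23.7 kcal/mol barrier at ωB97M-V/def2-TZVP//B3LYP-D3(BJ)/def2-SVP in the gas phase, in free energy (harmonic, 1 atm), above the separated molecules. The treatment of the low modes is the next choice, and it gives a 23.5 kcal/mol barrier at ωB97M-V/def2-TZVP//B3LYP-D3(BJ)/def2-SVP in the gas phase, in free energy (low modes after Grimme, 1 atm), above the separated molecules. The standard state is the last choice, with a 21.8 kcal/mol barrier at ωB97M-V/def2-TZVP//B3LYP-D3(BJ)/def2-SVP in the gas phase, in free energy (harmonic, 1 M), above the separated molecules and a 21.6 kcal/mol barrier at ωB97M-V/def2-TZVP//B3LYP-D3(BJ)/def2-SVP in the gas phase, in free energy (low modes after Grimme, 1 M), above the separated molecules.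

Every count so far starts from the separated molecules. The two partners also form a complex, the minimum at the reactant end of the path. Counted from that complex, the saddle point stands at a 16.2 kcal/mol barrier at ωB97M-V/def2-TZVP//B3LYP-D3(BJ)/def2-SVP in the gas phase, in electronic energy, above the complex of the two partners. The same starting point in free energy yields a 19.7 kcal/mol barrier at ωB97M-V/def2-TZVP//B3LYP-D3(BJ)/def2-SVP in the gas phase, in free energy (harmonic, 1 M), above the complex of the two partners.

The path leads to the ring `CC1(C)C=NN[C@H]1CC#N`. The geometry level gives a reaction energy of -51.7 kcal/mol at B3LYP-D3(BJ)/def2-SVP in the gas phase, in electronic energy, between the minima at the two ends of the path. The step shows a reaction energy of -59.2 kcal/mol at ωB97M-V/def2-TZVP//B3LYP-D3(BJ)/def2-SVP in the gas phase, in electronic energy, between the minima at the two ends of the path. The two sides show a reaction energy of -68.4 kcal/mol at ωB97M-V/def2-TZVP//B3LYP-D3(BJ)/def2-SVP in the gas phase, in electronic energy, between the separate, relaxed molecules of the two sides. The blind forecast of -50.0 kcal/mol for the reaction energy in electronic energy between the separate, relaxed molecules of the two sides at ωB97M-V/def2-TZVP//B3LYP-D3(BJ)/def2-SVP in the gas phase came out 18.4 kcal/mol too high.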